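Which bonds change in the step `C[N:8](C[CH:2]=[O:4])[CH:1]=O>>C[N:8]1C[CH:2]1[O:4][CH:1]=O`, how high is its barrier in two kinds of calculation, and what is to be allowed for on a next step of its class? The bonds to be made are N8-C2 and C1-O4, the bond to be broken is N8-C1, and C2-O4 drops to a single bond. Its class: steps of two public data sets, computed anew, in which bonds between the same elements form, break and change their order in the same pattern. The reactant is an open chain with two carbonyl groups and no formal charge. N8 carries three carbon substituents and no hydrogen: a methyl group, the formyl carbon C1 and a methylene group. That methylene group is joined to C2, the aldehyde carbon. Besides N8, C1 bears one hydrogen and a doubly bonded oxygen, so this end of the molecule is a formamide. C2 bears one hydrogen and is double-bonded to O4, the aldehyde oxygen. Both carbonyl carbons are thus tied to the same nitrogen, C1 directly and C2 through the methylene group. In this step N8 exchanges its bond to C1 for a bond to C2, and C1 takes up O4 in place of N8. At the saddle point the reacting atoms N8, C1, O4 and C2 form a ring of four atoms. The methyl group and the methylene group keep their bonds, and no hydrogen changes its place. The product has a new three-membered ring of N8, the methylene carbon and C2, which makes it an aziridine, and a new formate ester group, in which O4 links the ring carbon C2 to C1. Both barriers are electronic energies in the gas phase, counted from the minimum at the reactant end of the path, on geometries from B3LYP-D3(BJ)/def2-SVP. This step's barrier is 64.5 kcal/mol at B3LYP/def2-SVP and 64.4 kcal/mol at B3LYP-D3(BJ)/def2-SVP: it moves by -0.1 kcal/mol. In its class, 96 steps computed alike, the same change comes to -0.3 kcal/mol in the median and to between -1.0 kcal/mol and +0.2 kcal/mol in eight of ten: this step lies inside that span. The class's median move, -0.3 kcal/mol, is small: what counts on a next step of this class computed alike is the allowance: the barrier at B3LYP/def2-SVP with the median added came within 0.7 kcal/mol of the barrier at B3LYP-D3(BJ)/def2-SVP in eight of ten or more of these steps. On this step itself 64.5 kcal/mol with the median added gives 64.2 kcal/mol, 0.2 kcal/mol from the 64.4 kcal/mol at B3LYP-D3(BJ)/def2-SVP: within that allowance; with nothing added the two barriers lie 0.1 kcal/mol apart; this step is itself among the 96 steps counted.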